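We begin at the reactant end of the path, with every bond as drawn, and we put the whole step on the board: `C[Si:5]Cl.C[SiH:6](C)c1ccccc1>>C[Si@@H:5](Cl)[Si:6](C)(C)c1ccccc1`. The step drawn here, read from left to right, is an insertion of a silylene into the Si-H bond of a hydrosilane. The silylene in this step bears a chlorine atom on its silicon.

Let us read the left side slowly. Si5 carries one methyl group and one chlorine atom, and nothing else. Its partner has Si6 at the centre, with two methyl groups, a phenyl ring of six carbon atoms and H6 on it. Now the right side. Si5 carries four substituents there: its methyl group, its chlorine atom, the former H6 and Si6. Si6 carries four on both sides of the arrow, with Si5 in the place of H6.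

Comparing the two sides, we count three bonds that change. Si5-Si6 forms. Si5-H6 forms. Si6-H6 breaks. The silicon-chlorine bond stays as drawn, and so do the bonds to the methyl groups and to the phenyl ring. H6 is the atom that changes its partner: it is drawn on Si6 on the left and on Si5 on the right.

On the corner of the board we note that energies are given in electronic energy at B3LYP-D3(BJ)/def2-SVP in the gas phase and a barrier is counted from the complex of the two partners, unless something else is named. We also note that the charges are IAO charges and the bond orders are of Wiberg's kind, in the IAO basis.

With that in place we walk along the path from the reactant end. Where does the transition state lie? The transition state lies at 56% of the stretch of the path in which the bonds change. The three bonds to look at there are Si5-Si6, Si5-H6 and Si6-H6. At 56% of the stretch of the path in which the bonds change, the electronic energy at B3LYP-D3(BJ)/def2-SVP in the gas phase is 12.0 kcal/mol above the complex of the two partners, with Si5-Si6 at 2.42 Å (bond order 0.60), Si5-H6 at 1.66 Å (0.61), Si6-H6 at 1.77 Å (0.32).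

How high is the barrier? The climb comes out as a 12.0 kcal/mol barrier in electronic energy above the complex of the two partners at B3LYP-D3(BJ)/def2-SVP in the gas phase. Right beside it we write an 8.0 kcal/mol barrier in electronic energy above the complex of the two partners at ωB97M-V/def2-TZVP//B3LYP-D3(BJ)/def2-SVP in the gas phase.

Is this transition state early, central or late? Early or late is judged here by the bond orders: on average the three forming and breaking bonds have come 54% of their way at the transition state (early under 40%, late over 60%), which makes it central; the place on the way, in per cent of the stretch, is a second measure. The path has a single stage.

We walk on toward the product end and keep our eyes on the same three labels. What do Si5-Si6, Si5-H6 and Si6-H6 look like near the close of the stretch in which they change? At 98% of the stretch of the path in which the bonds change, the electronic energy at B3LYP-D3(BJ)/def2-SVP in the gas phase is 2.2 kcal/mol below the complex of the two partners, with Si5-Si6 at 2.34 Å (bond order 0.86), Si5-H6 at 1.54 Å (0.88), Si6-H6 at 2.42 Å (0.03). The path goes on beyond the point at 98% of that stretch: the energy there is still 32.5 kcal/mol above the minimum at the product end of the path. For the step as drawn, the calculation gives a reaction energy of -34.7 kcal/mol in electronic energy between the minima at the two ends of the path at B3LYP-D3(BJ)/def2-SVP in the gas phase.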